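Which groups sit on the reacting atoms? The drawing answers that: `Clc1cc[c:6]([B:3]2OCCO2)cc1.C[C:4](=[O:7])[OH:1]>>Clc1cc[cH:6]cc1.C[C:4]([O:7][B:3]1OCCO1)=[O:1]`. B3 sits in a ring with two oxygens and carries the aryl carbon C6, and a chlorine stands para to C6. On the acid, C4 carries a methyl group, O7 is drawn double to C4, and O1 bears H1. Which bonds have to change? B3-O7 forms, C6-H1 forms, B3-C6 breaks and H1-O1 breaks. The step drawn here, read from left to right, is a protonolysis of a carbon-boron bond by a carboxylic acid through a six-membered ring.

What could be guessed from this alone? The forecaster reasoned that C6 would be a poor acceptor for H1. It reasoned that the ring oxygens would leave B3 only moderately Lewis acidic. The forecaster expected a hard climb with no extra acid molecule to relay the proton. The forecaster reasoned that the step would release energy because the boron-oxygen bond would be especially strong. It thought that the new carbon-hydrogen bond would be at least as strong as the oxygen-hydrogen bond lost.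

What has to be fixed before any energy means anything? A stated convention. The level is ωB97M-V/def2-TZVP//B3LYP-D3(BJ)/def2-SVP in the gas phase and the energies are given in electronic energy, unless something else is named; a barrier is counted from the separated molecules. How high is the saddle point on that footing? The calculation gives a barrier of 21.2 kcal/mol in electronic energy above the separated molecules at ωB97M-V/def2-TZVP//B3LYP-D3(BJ)/def2-SVP in the gas phase. The blind forecast of 33.0 kcal/mol for the barrier in electronic energy above the separated molecules at ωB97M-V/def2-TZVP//B3LYP-D3(BJ)/def2-SVP in the gas phase lies 11.8 kcal/mol over the calculated value.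

That figure is a bare electronic energy, and a sceptic asks what the vibrations do to it. With zero-point energy the count arrives at a barrier of 18.8 kcal/mol in electronic energy with zero-point energy above the separated molecules at ωB97M-V/def2-TZVP//B3LYP-D3(BJ)/def2-SVP in the gas phase. The enthalpy of activation is the enthalpy difference between the transition state and the starting point, with zero-point and thermal energy and the pressure-volume term included. That route yields a barrier of 18.1 kcal/mol in enthalpy above the separated molecules at ωB97M-V/def2-TZVP//B3LYP-D3(BJ)/def2-SVP in the gas phase. What happens on passing to free energy? Its harmonic form comes to a barrier of 32.2 kcal/mol in free energy (harmonic, 1 atm) above the separated molecules at ωB97M-V/def2-TZVP//B3LYP-D3(BJ)/def2-SVP in the gas phase. Does the handling of the low modes matter? Grimme's treatment leaves a barrier of 32.3 kcal/mol in free energy (low modes after Grimme, 1 atm) above the separated molecules at ωB97M-V/def2-TZVP//B3LYP-D3(BJ)/def2-SVP in the gas phase. And the standard state, which is a matter of convention? Here the calculation reaches a barrier of 30.3 kcal/mol in free energy (harmonic, 1 M) above the separated molecules at ωB97M-V/def2-TZVP//B3LYP-D3(BJ)/def2-SVP in the gas phase, and beside it stands a barrier of 30.4 kcal/mol in free energy (low modes after Grimme, 1 M) above the separated molecules at ωB97M-V/def2-TZVP//B3LYP-D3(BJ)/def2-SVP in the gas phase.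

From where does the count start? The two partners can sit together as a complex, the minimum at the reactant end of the path. Counted from that complex, the calculation has a barrier of 28.7 kcal/mol in electronic energy above the complex of the two partners at ωB97M-V/def2-TZVP//B3LYP-D3(BJ)/def2-SVP in the gas phase. With free energy the same zero brings a barrier of 29.3 kcal/mol in free energy (harmonic, 1 M) above the complex of the two partners at ωB97M-V/def2-TZVP//B3LYP-D3(BJ)/def2-SVP in the gas phase.

Where does the step lead? The path has a reaction energy in electronic energy between the minima at the two ends of the path at B3LYP-D3(BJ)/def2-SVP in the gas phase that comes to -15.2 kcal/mol. It also has a reaction energy in electronic energy between the minima at the two ends of the path at ωB97M-V/def2-TZVP//B3LYP-D3(BJ)/def2-SVP in the gas phase that comes to -14.4 kcal/mol. The step has a reaction energy in electronic energy between the separate, relaxed molecules of the two sides at ωB97M-V/def2-TZVP//B3LYP-D3(BJ)/def2-SVP in the gas phase that comes to -14.3 kcal/mol. The blind forecast of -17.0 kcal/mol for the reaction energy in electronic energy between the separate, relaxed molecules of the two sides at ωB97M-V/def2-TZVP//B3LYP-D3(BJ)/def2-SVP in the gas phase lies 2.7 kcal/mol under the calculated value.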